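`C=[CH:3][C:9](N)(O)[C:5](C)=O`

Question: what does replacing the amino group on C9 by a hydroxy group do to the barrier of this fragmentation, and what differs at the two transition states?

Common to both reactions is the skeleton. C9 is bonded to the vinyl carbon C3, to the acetyl carbon C5 and to one amino group that is kept throughout. In both, C3-H3 breaks, C9-C5 breaks and C5-H3 forms, and the reacting atoms C3, H3, C5 and C9 make a ring of four atoms at the transition state. The products are acetaldehyde, `CC=O`, and an allene in which C9-C3 rises to a double bond. The hydroxy member reads `C=[CH:3][C:9](N)(O)[C:5](C)=O>>C=[C:3]=[C:9](N)O.C[CH:5]=O`, with the reactant `C=CC(N)(O)C(C)=O`; the amino member has the reactant `C=CC(N)(N)C(C)=O` and gives `C=C=C(N)N`.

The one change is the second group on C9. It sits directly on an atom that gives up a bond. How high are the two barriers? How far has each bond changed at each saddle point, and what charge does C9 carry there?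

A convention for the energies: unless something else is named, an energy here is an electronic energy at B3LYP-D3/TZVP in the gas phase, and a barrier is counted from the reactant as the data set optimised it on its own. The energies are the RGD1 data set's own, at B3LYP-D3/TZVP; the set assigned each saddle point to its reaction with a trained classifier and reports no path followed from any of them at a DFT level; bond orders and charges are ours, at B3LYP-D3(BJ)/def2-SVP on the data set's geometries. For the barriers, the calculation finds that going from the amino member to the hydroxy member raises the barrier in electronic energy at B3LYP-D3/TZVP in the gas phase (above the reactant as the data set optimised it on its own) by 1.4 kcal/mol, from 87.9 kcal/mol to 89.3 kcal/mol.

Now the two transition states, with the note that the bond orders are of Wiberg's kind, in the IAO basis and the charges are IAO charges, at B3LYP-D3(BJ)/def2-SVP on the data set's geometries. The varied group stands on C9. The bond to ask about at once is C9-C5: the share of its change in bond order that C9-C5 has made at the transition state of the amino member, 47%, is larger than that at the transition state of the hydroxy member, 36%. Within each member, at the transition state of the hydroxy member, C9-C5 is less advanced than C3-H3, and at the transition state of the amino member, C9-C5 is less advanced than C3-H3. The other bond at C5 is C5-H3, and here the share of its change in bond order that C5-H3 has made at the transition state of the hydroxy member, 68%, is larger than that at the transition state of the amino member, 60%. In the hydroxy member alone, at the transition state of the hydroxy member, C9-C5 is less advanced than C5-H3.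

What charge sits on the substituted carbon? Computed charges show that the charge on C9 at the transition state of the hydroxy member, 0.24 e, is more positive than that at the transition state of the amino member, 0.14 e. For its neighbour, the charge on C3 at the transition state of the amino member, 0.07 e, is more negative than that at the transition state of the hydroxy member, 0.10 e. On the remaining quantities, the two members are about the same in the share of its change in bond order that C3-H3 has made, the charge on H3 and the charge on C5, all at the transition state. As to position, the transition state is central in both members. For the product side, the reaction energy in electronic energy at B3LYP-D3/TZVP in the gas phase (between the molecules of the two sides, each as the data set optimised it on its own) for the amino member, 30.1 kcal/mol, is lower than that for the hydroxy member, 39.5 kcal/mol.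

Which share of bond change goes with the barrier in this pair?

In this pair the lower barrier in electronic energy at B3LYP-D3/TZVP in the gas phase goes with the larger share of its change in bond order that C9-C5 has made at the transition state.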